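Which bonds have to be made and which have to give way, between which labelled atoms, in `F[C:4](=[CH2:2])[CH:3]=[O:9].C1C[CH:8]=[CH:5]1>>F[C:4]1=[CH:3][O:9][C@@H:8]2CC[C@@H:5]2[CH2:2]1`? The step drawn here, read from left to right, is a hetero-Diels-Alder reaction of a heterodiene with an alkene.

What does each molecule bring to the step? The heterodiene is `[CH2:2]=[C:4](F)[CH:3]=[O:9]`. Its methylene end, C2, is double-bonded to C4. C4 carries the fluorine and is singly bonded to C3, the carbon of an aldehyde group, whose oxygen is O9. The reacting chain thus runs C2, C4, C3, O9. The alkene is `[CH:8]1=[CH:5]CC1`, a ring of four carbons. C5 and C8 are its double-bonded pair, each with one hydrogen, and the two remaining ring atoms are methylene groups.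

Which bonds are new? Two bonds form, and each joins one molecule to the other. C2-C5 forms between the methylene end of the heterodiene and one alkene carbon. O9-C8 forms between the aldehyde oxygen and the other alkene carbon.

What becomes of the double bonds? C2-C4 drops to a single bond. C3-O9 drops to a single bond. C5-C8 drops to a single bond. C4-C3 rises to a double bond. No bond breaks outright: each pair of atoms bonded in the reactants is still bonded in the product.

What is new in the product, `F[C:4]1=[CH:3][O:9][C@@H:8]2CC[C@@H:5]2[CH2:2]1`? It has a ring of six atoms that holds O9 and shares C5-C8 with the ring of four carbons. C4 keeps its fluorine and now stands in the double bond to C3, which bears O9. C8 bears O9, and C5 bears the methylene C2.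

Counted from the separated molecules: electronic energies, gas phase, geometries from B3LYP-D3(BJ)/def2-SVP throughout. The barrier of this step: 14.5 kcal/mol at B3LYP-D3(BJ)/def2-SVP; 21.6 kcal/mol at ωB97M-V/def2-TZVP; the move, +7.1 kcal/mol. Over 153 steps of the class, computed alike, that change has a median of +7.1 kcal/mol; its middle eight tenths run from +6.2 kcal/mol to +8.0 kcal/mol: this step lies inside that span. The barrier at B3LYP-D3(BJ)/def2-SVP with the class's median added came within 0.9 kcal/mol of the barrier at ωB97M-V/def2-TZVP in eight of ten or more of these steps: allow for as much on a next step of the class. For this step the sum is 21.6 kcal/mol and the barrier at ωB97M-V/def2-TZVP 21.6 kcal/mol: 0.0 kcal/mol apart, within the allowance.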